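`C/[C:3](C1OCCO1)=[S+:1]\[O-:9].[CH:7]#[CH:2]`

I have two bonds to make, C3-C7 and O9-C2, and the step as drawn is `C/[C:3](C1OCCO1)=[S+:1]\[O-:9].[CH:7]#[CH:2]>>C[C@:3]1(C2OCCO2)[S:1][O:9][CH:2]=[CH:7]1`. Nothing drawn breaks outright. As drawn, from left to right, this step is a 1,3-dipolar cycloaddition of a sulfine (a thiocarbonyl oxide) to an alkyne.

I start with the left partner, `C/[C:3](C1OCCO1)=[S+:1]\[O-:9]`. C3 carries a methyl group and a five-membered ring with two oxygens, and it is double-bonded to S1. S1 bears the positive charge. O9 bears the negative charge. So I have a chain of three atoms: C3, S1, O9. C3 and O9 are its two ends, and those two ends are where the new bonds go. S1 is the middle atom and takes no new bond.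

The other partner is `[CH:7]#[CH:2]`. C7 and C2 are joined by a triple bond, and each carries one hydrogen. Each of them takes one new bond: C7 to C3, C2 to O9.

Now I read the right side, `C[C@:3]1(C2OCCO2)[S:1][O:9][CH:2]=[CH:7]1`. I walk around the new ring: C3, S1, O9, C2, C7, and back to C3. That makes five ring atoms. C3-S1 drops to a single bond. C7-C2 is a triple bond on the left and a double bond on the right. S1-O9 is drawn single on both sides. The methyl group stays on C3, and so does the ring with two oxygens. That settles the drawing.

I fix my terms for the numbers: barriers are counted from the complex of the two partners; unless something else is named they are given in electronic energy, in the gas phase, at B3LYP-D3(BJ)/def2-SVP. The same goes for bonds: the bond orders are of Wiberg's kind, in the IAO basis and the charges are IAO charges.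

Now I walk the path and keep my eye on C3-C7 and O9-C2. 24% into the stretch of the path in which the bonds change, the electronic energy at B3LYP-D3(BJ)/def2-SVP in the gas phase stands at 19.8 kcal/mol above the complex of the two partners; C3-C7 is 2.32 Å long (bond order 0.20), O9-C2 is 2.31 Å long (0.17).

How high is the barrier? The calculation gives a 21.8 kcal/mol barrier in electronic energy above the complex of the two partners at B3LYP-D3(BJ)/def2-SVP in the gas phase. Beside it stands a 29.1 kcal/mol barrier in electronic energy above the complex of the two partners at ωB97M-V/def2-TZVP//B3LYP-D3(BJ)/def2-SVP in the gas phase.

Where does the transition state lie? The transition state lies at 37% of the stretch of the path in which the bonds change. Judged by how far the bond changes have come, the transition state is early. The path runs in one stage.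

I go on along the path and read C3-C7 and O9-C2 again. 73% into the stretch of the path in which the bonds change, the electronic energy at B3LYP-D3(BJ)/def2-SVP in the gas phase stands at 6.1 kcal/mol below the complex of the two partners; C3-C7 is 1.78 Å long (bond order 0.85), O9-C2 is 1.78 Å long (0.79). I note that at 73% of that stretch the path is not yet at its end: the energy there lies 51.5 kcal/mol above the minimum at the product end of the path. For the whole step I write down a reaction energy in electronic energy between the minima at the two ends of the path at B3LYP-D3(BJ)/def2-SVP in the gas phase that comes to -57.6 kcal/mol. A basis as small as def2-SVP describes oxidised sulfur poorly. On the same geometries the more reliable ωB97M-V/def2-TZVP gives this step a reaction energy of -48.2 kcal/mol.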